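Start with the bonds in `O=[C:9]1[CH2:3]/[C:2](=C/OC(F)(F)F)[O:8]1>>O=[C:9]=[CH2:3].FC(F)(F)OC=[C:2]=[O:8]`: C3-C2 and C9-O8 break. As drawn, from left to right, this step is a [2+2] cycloreversion of a 4-alkylidene beta-lactone to two ketenes.

A note to self on the reactant, `O=[C:9]1[CH2:3]/[C:2](=C/OC(F)(F)F)[O:8]1`: it has a four-membered ring of C9, C3, C2 and O8, and no atom carries a formal charge. C9 is the lactone carbonyl carbon. It bears the exocyclic oxygen and is bonded to C3 and to the ring oxygen O8. C3 is a methylene carbon with two hydrogens, bonded to C9 and C2. C2 has no hydrogen. It is bonded to C3 and O8 and carries the exocyclic carbon-carbon double bond. The far end of that double bond is a carbon with one hydrogen and one oxygen, and that oxygen holds the trifluoromethyl group. O8 bears nothing beyond its two ring bonds.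

Going round the ring, the two bonds that break are opposite sides: C3-C2 and C9-O8 share no atom. The other two sides, C3-C9 and O8-C2, stay. No bond forms between atoms that are unbonded in the reactant. The exocyclic double bond, the carbonyl oxygen on C9, the ether oxygen and the three fluorines all remain as drawn.

The products have no ring. C3-C9 rises to a double bond, and this gives the parent ketene, `[CH2:3]=[C:9]=O`, with C3 holding its two hydrogens and C9 its oxygen. O8-C2 rises to a double bond, and this gives the substituted ketene, `[O:8]=[C:2]=COC(F)(F)F`. There C2 bears two double bonds, one to O8 and the exocyclic one, and the far carbon holds the trifluoromethoxy group.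

B3LYP-D3(BJ)/def2-SVP for energies, geometries and harmonic frequencies alike, an ideal gas at 298.15 K and 1 atm; in this class one molecule passes through the saddle point, and barriers count from the reactant at its lowest located minimum. The Gibbs free energy of activation is the electronic barrier plus the changes in zero-point energy and thermal enthalpy, plus the entropy term, which is minus the temperature times the change in entropy. A correction of -3.3 kcal/mol leads from 46.5 kcal/mol in electronic energy to 43.2 kcal/mol in free energy. The entropy term alone comes to -0.9 kcal/mol: a single molecule keeps its translation and nearly all its rotation on the way to the saddle point. In the 55 reactions counted for this class the median correction is -3.2 kcal/mol, four in five from -3.7 kcal/mol to -2.8 kcal/mol; here it lies inside that range. Taking 3.2 kcal/mol off the electronic barrier of each of these reactions gave the one in free energy to within 0.5 kcal/mol in at least four cases in five: the margin to keep. What the median correction gives here, 43.3 kcal/mol, misses the computed 43.2 kcal/mol by 0.1 kcal/mol: inside the margin.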